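`c1c2cccc(-c3[cH:6][c:10]([n:8](n3)[CH2:5]C)-[c:2]3[n:4](nc[cH:1]3)[CH3:3])c2ccc1`

The molecule is built from two five-membered aromatic rings, each holding a pair of bonded nitrogen atoms, and the single bond C10-C2 joins them. A naphthyl group sits on the ring of C10, at the carbon bonded to C6.

`c1c2cccc(-c3[cH:6][c:10]([n:8](n3)[CH2:5]C)-[c:2]3[n:4](nc[cH:1]3)[CH3:3])c2ccc1`

The moving part is the bond C10-C2, about which one ring turns against the other.

What happens here is a turn around the bond between two aromatic rings, through the flat form. Of the four atoms beside the axis, N4 bears a methyl group, C1 bears a hydrogen, N8 bears a methylene carbon and C6 bears a hydrogen. The origin of both energies and geometries is a neural network potential, OrbMol v2. In the flat form N8 lines up with C1, and C6 with N4. Only this passage was computed, not the one that brings N8 past N4.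

The forecaster saw each ring offering one occupied and one open side to the bond, and set the naphthyl group aside as a distant, weak electronic influence. In the named passage the forecaster pictured the alkyl groups pointing away from each other, the ethyl on N8 pressing against H1 and the methyl on N4 against H6, and judged this the easier route, as the alternative would force ethyl directly against methyl. The forecaster reasoned that five-membered rings splay their substituents outward, leaving each contact milder than in a six-membered biaryl, though there were a pair of them to pay for. Conjugation across the bond was thought to repay only a little of that bill, and lone-pair repulsion to add little. The forecaster also allowed the ethyl to turn its terminal carbon out of the plane, leaving H5 towards H1, and the angles outside the rings to open, and settled on a modest barrier. For the start, the forecaster reasoned that the alkyl groups on the same side would collide at small angles, that weak conjugation could not hold the rings flat, and that the twist would be strong yet stop short of perpendicular.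

What does the calculation find for the geometry? The twist about C10-C2 runs from about 50° through 2° in the transition structure to about 60°. The guess for the twist at the start, 60°, lay about 10° too wide. The potential was fitted to ωB97M-V/def2-TZVPD. The torsion N8-C10-C2-N4 is -178° at the transition state. At the transition state the angle N8-C10-C2 comes to 124°; it is 123° in the first minimum and 123° in the second minimum. C10-C2 stays at 1.46 Å throughout.

Which contacts form along the ring edges? Where N8 passes C1, H5···H1 closes to 1.99 Å at the transition state. On the edge where C6 faces N4, the closest contact at the transition state is H6···H3 at 2.20 Å.

What does the passage cost? The scale is gas-phase electronic energy, from the first minimum. The path makes a climb of 3.1 kcal/mol to the saddle point. The path started from a single initial conformer. The forecast of 4.5 kcal/mol for the barrier ended up 1.4 kcal/mol too high.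

How do the two ends compare? The end minus the start is 0.0 kcal/mol, too little to call one the lower.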